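Start with what you can read off the drawing. In `CO[c:4]1o[cH:9][cH:1][cH:5]1` a methoxy group sits on C4, and the ring oxygen joins C4 to C9. In `c1coc(C[CH:2]=[O:7])c1` the carbonyl is C2 and O7, and C2 carries a methylene with a 2-furyl ring on it. The other member, `Fc1c(F)c(F)c(C[CH:2]=[O:7])c(F)c1F`, has a pentafluorophenyl ring on that methylene. What is changed, then? The varied ring sits on the methylene, and that methylene sits next to C2, which gains a bond.

Here is the 2-furyl reaction whole: `CO[c:4]1o[cH:9][cH:1][cH:5]1.c1coc(C[CH:2]=[O:7])c1>>CO[C@@:4]12O[C@@H:9]([CH:1]=[CH:5]1)[C@@H:2](Cc1ccco1)[O:7]2`. C9-C2 and C4-O7 form, in both members. At the endo transition state the reacting atoms form a ring of six atoms.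

What would you expect from these structures? The forecaster reasoned that a more electrophilic carbonyl should give a lower barrier. It reasoned that the pull of five fluorines should reach C2 through the methylene, while the 2-furyl group would do this more weakly. The forecaster expected an attractive contact between the pentafluorophenyl ring and the methoxy-bearing ring on the endo path, and it expected a weaker one for the 2-furyl ring. The forecaster concluded that the pentafluorophenyl member would have the lower barrier, and it judged that the methylene between group and carbonyl would limit the size of the gap.

Here the level is ωB97M-V/def2-TZVP//B3LYP-D3(BJ)/def2-SVP in the gas phase, energies are told in electronic energy and a barrier is measured from the separated molecules, save where something else is named. The blind forecast that the pentafluorophenyl member would have the lower barrier does not hold: the barrier in electronic energy above the separated molecules at ωB97M-V/def2-TZVP//B3LYP-D3(BJ)/def2-SVP in the gas phase for the pentafluorophenyl member, 13.2 kcal/mol, is higher than that for the 2-furyl member, 12.0 kcal/mol. As to the size of the gap, the blind forecast of 2.0 kcal/mol for the gap by which the pentafluorophenyl member would lie below the other, both barriers taken in electronic energy above the separated molecules at ωB97M-V/def2-TZVP//B3LYP-D3(BJ)/def2-SVP in the gas phase, came out 3.2 kcal/mol too large. Side by side, the barrier in electronic energy above the separated molecules at ωB97M-V/def2-TZVP//B3LYP-D3(BJ)/def2-SVP in the gas phase of the pentafluorophenyl member lies 1.2 kcal/mol above that of the 2-furyl member.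

Now look inside each transition state. The methylene stands on C2. The bond to ask about is C9-C2, and then C4-O7. The bond orders are of Wiberg's kind, in the IAO basis, at B3LYP-D3(BJ)/def2-SVP. The two members are about the same in the C9-C2 distance, the C4-O7 distance, the mean share of their change in bond order that the two forming bonds have made and the synchronicity, all at the transition state. And within each member, how do the two new bonds compare? At the transition state of the 2-furyl member, C4-O7 is less advanced than C9-C2, and at the transition state of the pentafluorophenyl member, C4-O7 is less advanced than C9-C2.

Where on the path does the saddle point sit? The transition state is central in both members. And where does the step end? The reaction energy in electronic energy between the separate, relaxed molecules of the two sides at ωB97M-V/def2-TZVP//B3LYP-D3(BJ)/def2-SVP in the gas phase for the 2-furyl member, -8.5 kcal/mol, is lower than that for the pentafluorophenyl member, -7.1 kcal/mol.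

You can still ask how far the gap between the barriers hangs on the method. Here the barrier in electronic energy above the separated molecules at B3LYP-D3(BJ)/def2-SVP in the gas phase for the 2-furyl member, 9.9 kcal/mol, and that for the pentafluorophenyl member, 9.6 kcal/mol, are about the same.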